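The 2-methoxyphenyl member is drawn as `COc1ccccc1[CH2:5][CH2:8][S@@:6](C)=[O:3]>>COc1ccccc1[CH:5]=[CH2:8].C[S:6][OH:3]`, the trimethylsiloxy member as `C[Si](C)(C)O[CH2:5][CH2:8][S@@:6](C)=[O:3]>>C[S:6][OH:3].C[Si](C)(C)O[CH:5]=[CH2:8]`. The pair shown is made of two reactions of a single class: each time, from left to right as drawn, a sulfoxide syn elimination.

Both reactions start from one molecule in which a two-carbon chain joins C5 to S6 through C8: C5 carries H5, and S6 carries a methyl group and O3. Both end as two molecules. One is an alkene in which C5 and C8 are the doubly bonded carbons; the other is a small molecule in which S6 keeps its methyl group and is singly bonded to O3, and O3 carries the former H5. The new bond of the right-hand side is H5-O3. H5-C5 and C8-S6 are gone. C5-C8, drawn single on the left-hand side, rises to a double bond, and the sulfur-oxygen bond, drawn double on the left-hand side, is drawn single on the right-hand side.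

One group differs between the members. In the 2-methoxyphenyl member it is the 2-methoxyphenyl group, bonded to C5 through a ring carbon, with the methoxy group on the adjacent ring carbon. In the trimethylsiloxy member it is the trimethylsiloxy group, bonded to C5 through its oxygen atom, and that oxygen atom is bonded to a silicon atom bearing three methyl groups. On both sides of each reaction the group stands on C5, one of the atoms whose bonds change.

For both members the reaction energy is taken between the separate, relaxed molecules of the two sides, right-hand side less left-hand side; the level B3LYP-D3(BJ)/def2-SVP and the gas phase are common to the four reaction energies; reaction energies are ranked with their signs, the more negative being the lower, and not ranked at 1.0 kcal/mol or less apart; the structures of reactants and products were optimised once, at B3LYP-D3(BJ)/def2-SVP, and their harmonic frequencies come from that level too; in the free energies the temperature is 298.15 K and each molecule is an ideal gas at 1 atm; one molecule ends as two in both reactions: translation and rotation are gained at the cost of vibration, a gain of entropy that the free energy counts and the electronic energy does not. In electronic energy the 2-methoxyphenyl member shows a reaction energy of 12.2 kcal/mol, the trimethylsiloxy member one of 11.7 kcal/mol, 0.5 kcal/mol from each other: no lower member is named. In free energy, -3.5 kcal/mol is computed as the reaction energy of the 2-methoxyphenyl member, -5.7 kcal/mol as that of the trimethylsiloxy member; the trimethylsiloxy member's reaction energy is the lower of the two, by 2.2 kcal/mol. The difference, the trimethylsiloxy member's reaction energy less the 2-methoxyphenyl member's, is what a formal exchange would cost or give: the trimethylsiloxy member's reaction forwards together with the 2-methoxyphenyl member's backwards. The 2-methoxyphenyl member's reaction energy shifts by -15.7 kcal/mol between electronic energy and free energy; the trimethylsiloxy member's shifts by -17.4 kcal/mol: the difference goes from -0.5 kcal/mol to -2.2 kcal/mol, a change of 1.7 kcal/mol. For 74 counted pairs from 69 reactions of the class, a pair's difference changes by a median of 0.8 kcal/mol, against 15.5 kcal/mol for a reaction energy alone, both as sizes; in eight pairs out of ten the change is 1.5 kcal/mol or less; a lower member is named in electronic energy in 47 pairs; in free energy that member stays lower in 40, gives way in none, and the call is too close in 7; the pairs counted for the class include this pair. In the case of one more pair from this class, no correction is applied: the difference in electronic energy is taken over in free energy, and eight times out of ten that misses by 1.5 kcal/mol or less; of the 47 ranked pairs the ranking survives in 40; a difference changes by 0.8 kcal/mol in the median, a reaction energy on its own shifts by 15.5 kcal/mol: at least twice as much; the 1.5 kcal/mol reflects how the differences scatter, not how accurate the harmonic treatment is. Held against that rule, this pair's difference changes by 1.7 kcal/mol, outside the rule's 1.5 kcal/mol; and a ranking is possible in free energy (the trimethylsiloxy member lower) but not in electronic energy.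

How often such an estimate holds was counted on some computed cases of the class; for further cases it may hold less often.

A basis as small as def2-SVP describes oxidised sulfur poorly. B3LYP-D3(BJ)/def2-SVP puts the electronic reaction energies too low: on the same geometries ωB97M-V/def2-TZVP gives +20.0 kcal/mol for the 2-methoxyphenyl member and +16.9 kcal/mol for the trimethylsiloxy member. By those values the trimethylsiloxy member has the lower reaction energy. In free energy the same shift makes +4.3 kcal/mol for the 2-methoxyphenyl member, which is uphill, not downhill.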